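I start with the ring of six reacting atoms in `Cl[C:3]1=[CH:5]C[CH:2]=[CH:6]1.CC[C:1](C)=[S:4]>>CC[C@:1]1(C)[C@@H:5]2C[C@@H:2]([CH:6]=[C:3]2Cl)[S:4]1`. It runs C1, S4, C2, C6, C3, C5 and back to C1.

The step drawn here, read from left to right, is a hetero-Diels-Alder reaction of a diene with a thiocarbonyl compound.

I read the left side. C3 carries the chlorine. C3 and C5 share a double bond, and so do C2 and C6. A methylene group bridges C5 and C2. C1 carries a methyl and an ethyl group and is double-bonded to S4.

Now the right side. C5-C1 forms. C2-S4 forms. C3-C6 rises to a double bond. C5-C3 drops to a single bond, C6-C2 drops to a single bond, and C1-S4 drops to a single bond. The transition state is exo, with ethyl as the reference group.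

That settles the bonds. Now the open questions. How high is the saddle point above the two separate molecules? Which number do I call the barrier? What happens to that number when I change the kind of energy? Where does the step end?

I fix the convention now: unless something else is named, an energy here is an electronic energy at ωB97M-V/def2-TZVP on geometries from B3LYP-D3(BJ)/def2-SVP in the gas phase and a barrier is counted from the separated molecules.

The calculation finds a barrier that comes to 9.2 kcal/mol above the separated molecules, in electronic energy at ωB97M-V/def2-TZVP//B3LYP-D3(BJ)/def2-SVP in the gas phase. That is my starting number. I stay on the same saddle point and change the kind of energy, one term at a time.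

The first term goes in. Now I have a barrier that comes to 11.1 kcal/mol above the separated molecules, in electronic energy with zero-point energy at ωB97M-V/def2-TZVP//B3LYP-D3(BJ)/def2-SVP in the gas phase.

The next term goes in. I write down a barrier that comes to 10.3 kcal/mol above the separated molecules, in enthalpy at ωB97M-V/def2-TZVP//B3LYP-D3(BJ)/def2-SVP in the gas phase.

Now the next kind. I begin with every vibration treated as harmonic. That step brings me to a barrier that comes to 25.1 kcal/mol above the separated molecules, in free energy (harmonic, 1 atm) at ωB97M-V/def2-TZVP//B3LYP-D3(BJ)/def2-SVP in the gas phase. This quantity of activation is the difference between the saddle point and its reactants that enters the rate constant.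

The low modes are next. I swap their treatment and note a barrier that comes to 25.2 kcal/mol above the separated molecules, in free energy (low modes after Grimme, 1 atm) at ωB97M-V/def2-TZVP//B3LYP-D3(BJ)/def2-SVP in the gas phase.

The standard state is the last choice. I go back to the harmonic vibrations and change it. I arrive at a barrier that comes to 23.2 kcal/mol above the separated molecules, in free energy (harmonic, 1 M) at ωB97M-V/def2-TZVP//B3LYP-D3(BJ)/def2-SVP in the gas phase.

Then the low-mode treatment returns. That leaves me a barrier that comes to 23.3 kcal/mol above the separated molecules, in free energy (low modes after Grimme, 1 M) at ωB97M-V/def2-TZVP//B3LYP-D3(BJ)/def2-SVP in the gas phase.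

Every one of these numbers belongs to the same saddle point. Now I ask where the step leads.

The path shows a -18.4 kcal/mol reaction energy between the minima at the two ends of the path, in electronic energy at B3LYP-D3(BJ)/def2-SVP in the gas phase.

The step has a -23.2 kcal/mol reaction energy between the minima at the two ends of the path, in electronic energy at ωB97M-V/def2-TZVP//B3LYP-D3(BJ)/def2-SVP in the gas phase.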